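Look at this step with me: `C(c1cc2c(c(c1)Oc1cnc(cn1)C(=O)N(C)C)cc(C)o2)(=O)N(C[CH:6]=[CH2:7])c1ncc([n:1][c:8]1)C(F)(F)F>>c1(C)cc2c(Oc3cnc(C(N(C)C)=O)cn3)cc(cc2o1)C(=O)N1c2ncc(C(F)(F)F)[n:1][c:8]2[CH2:7][CH:6]C1`.

The forecaster pictured a radical centred on C8 reaching for C7, the terminal carbon of the allyl group. What would such a bond be worth? The forecaster reasoned that a new carbon-carbon single bond gained at the cost of a pi bond should release a great deal of energy. That should make the transition state early, with a long forming bond and only slight change in the alkene. It reasoned that the adjacent ring nitrogen, the pyrazine ring and the trifluoromethyl group would make the radical electrophilic, and that this would suit attack on a terminal alkene carbon. The forecaster thought that an open intermolecular addition would cost very little.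

And the tether? The forecaster argued that it was short and held a planar amide nitrogen. The allyl arm would have to bend so that C7 could reach the in-plane orbital at C8 with the alkene pi orbital kept in alignment. That bending should require a twist about the bond from nitrogen to the ring, and it should cost some amide and aryl conjugation. The forecaster concluded that the barrier should stand clearly above that of the open addition. It expected the ring constraint to shorten the long forming bond only marginally.

Now you can turn to the calculation.

This is a six-membered ring closure by an aryl radical onto an allyl group.

Before any energy, you need the ground rules: gas-phase electronic energy is meant, counted from the path's first minimum.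

A neural network potential named OrbMol v2 produced both energies and geometries.

How much energy does the step release? The computation finds a reaction energy of -35.9 kcal/mol between the two end minima.

And how high is the climb? Here you meet a 7.7 kcal/mol barrier. A single starting conformer lies behind the barrier.

The blind guess of 8.0 kcal/mol for the barrier proved 0.3 kcal/mol too high.

What do the bonds look like? Take the alkene carbons, where you read C7-C6 at 1.32 Å at the path's reactant end, C7-C6 at 1.35 Å at the transition state and C7-C6 at 1.49 Å at the product end of the path. The ring bond at the radical carbon comes next, with N1-C8 measuring 1.26 Å at the path's reactant end, N1-C8 at 1.28 Å at the transition state and N1-C8 at 1.31 Å in the path's last minimum.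

What about the new bond? The optimised structures have C7-C8 of length 1.50 Å at the path's product end and C7-C8 at 2.28 Å in the transition structure.

The forecast of 2.30 Å for C7-C8 turned out 0.02 Å too long. The potential was built to copy ωB97M-V/def2-TZVPD.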